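What does it cost a nitrogen atom to close a ring onto the far carbon of its own four-carbon chain?

The structures come first: `Oc1ccc(Cl)cc1/C=N/CC[N:9](CCC[CH2:3][Br:1])CC/N=C/c1cc(Cl)ccc1O>>Oc1ccc(Cl)cc1/C=N/CC[N+:9]1(CC/N=C/c2cc(Cl)ccc2O)CCC[CH2:3]1.[Br-:1]`

The change drawn is a displacement of bromide by an amine of the same chain, which closes a ring.

Which bonds have to change? N9-C3 forms and C3-Br1 breaks. Every other bond keeps its partners.

What sits on the reacting atoms? In the reactant N9 carries three carbon arms. One is the four-carbon chain, whose terminal carbon, C3, is a methylene bearing Br1. The other two arms are identical: each is a two-carbon link to an imine nitrogen, and each imine carbon bears a phenol ring with a chlorine substituent.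

Which charges appear? The reactant is neutral. In the products N9 is a positively charged nitrogen with four carbon neighbours, and Br1 is a bromide anion. The new ring is five-membered.

How long are the two bonds at the saddle point? The optimised reactant has C3-Br1 of length 1.96 Å at the reactant end. The saddle point shows N9-C3 at 2.08 Å and C3-Br1 at 2.57 Å in the transition structure. On the other side, the calculation shows N9-C3 at 1.55 Å at the end of the path.

What do the bond orders say about those two distances? GFN2-xTB provided the bond orders, of Wiberg's kind. The computed saddle point has N9-C3 with a bond order of 0.33 at the saddle, beside C3-Br1 with a bond order of 0.52.

How high, then, is this saddle point? Both energies and geometries come from a neural network potential, OrbMol v2. Energies are gas-phase free energy (298 K, 1 atm, low modes after Grimme), measured from the minimum on the reactant side, where nothing else is named. For this ring closure the calculation returns a barrier of 25.5 kcal/mol. The path started from one starting conformer.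

And what of the products? The step closes with a 9.3 kcal/mol reaction energy, between the path's two minima, the products lying together as an ion pair. The potential was built to copy ωB97M-V/def2-TZVPD. The uphill reaction energy belongs to the gas phase. A polar solvent stabilises the ammonium and bromide ions, and there such a ring closure runs downhill.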